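The forecaster could see the structures of both sides and the bonds that change, and it could see none of the calculation's numbers. The step as drawn is `C[C:5](=O)[N:8](C)/[C:6](C)=[N:3]/c1ccc([N+](=O)[O-])cc1>>C[C:5](=O)[N:3](c1ccc([N+](=O)[O-])cc1)/[C:6](C)=[N:8]/C`. The step drawn here, read from left to right, is a 1,3-shift of an acyl group between the two nitrogens of an amidine.

What can be read from the drawing alone? On the left, C5, the carbonyl carbon of the acetyl group, is bonded to N8. N8 also bears a methyl group and a single bond to C6, and C6 carries a methyl group and a double bond to N3, which bears the para-nitrophenyl group. On the right, C5 is bonded to N3, and C6 is double-bonded to N8. So C5-N3 forms and C5-N8 breaks, while N8-C6 rises to a double bond and C6-N3 drops to a single bond. The drawing leaves open how high the path climbs, how long the two partial bonds are at the transition state, and where on the path that state lies.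

The forecaster pictured C5 bridging both nitrogens at the transition state. It reasoned that the carbonyl would make C5 electrophilic. It argued that the para-nitrophenyl group would pull electron density from N3 and that N3 would attack reluctantly. The forecaster judged that the cyclic arrangement would keep the lone pairs and the carbonyl from ideal alignment, and that the barrier should carry this cost. It judged the two sides to be roughly comparable in energy, and it concluded that the transition state should be central. The forecaster expected both partial bonds to be long and similar. It expected C5-N3 to be a little shorter than C5-N8, since the weaker nucleophile would have to approach closely before the old bond let go.

A sceptic asks for the height of the path before anything else. What follows is free energy (low modes after Grimme, 1 atm) at ωB97M-V/def2-TZVP on geometries from B3LYP-D3(BJ)/def2-SVP in the gas phase wherever nothing else is named, with each barrier counted from the reactant at its lowest located minimum. The calculation arrives at a barrier in free energy (low modes after Grimme, 1 atm) above the reactant at its lowest located minimum at ωB97M-V/def2-TZVP//B3LYP-D3(BJ)/def2-SVP in the gas phase that comes to 30.2 kcal/mol. The blind forecast of 30.0 kcal/mol for the barrier in free energy (low modes after Grimme, 1 atm) above the reactant at its lowest located minimum at ωB97M-V/def2-TZVP//B3LYP-D3(BJ)/def2-SVP in the gas phase was 0.2 kcal/mol too low, which counts as a hit.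

What separates the two ends of the step? Between them stands a 5.6 kcal/mol reaction energy in free energy (low modes after Grimme, 1 atm) between the separate, relaxed molecules of the two sides at ωB97M-V/def2-TZVP//B3LYP-D3(BJ)/def2-SVP in the gas phase. At this level the two sides lie further apart in energy than the forecaster judged.

Next comes the geometry of the top, and the bond being made is the one to ask about. The optimised structure has C5-N3 at 1.72 Å at the transition state, on the way to C5-N3 at 1.40 Å at the product end of the path. The blind forecast of 1.90 Å for C5-N3 at the transition state was 0.18 Å too long.

And the bond being broken? Its path starts from C5-N8 at 1.42 Å at the reactant end of the path and passes through C5-N8 at 1.76 Å at the transition state. The forecast of 1.95 Å for C5-N8 was 0.19 Å too long. C5-N8 at the transition state, 1.76 Å, is longer than C5-N3, 1.72 Å.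

Distances alone leave a question open: how much bonding is present at that geometry? The bond orders are of Wiberg's kind, in the IAO basis and the charges are IAO charges, at B3LYP-D3(BJ)/def2-SVP. The two bonds to C5 come out with a C5-N3 bond order of 0.58 at the transition state and a C5-N8 bond order of 0.54. Within the amidine, the computed structure has an N8-C6 bond order of 1.51 and a C6-N3 bond order of 1.30.

Does charge shift on the way to the top? For the arriving nitrogen the path has a charge of -0.31 e on N3 at the reactant end of the path and a charge of -0.22 e on N3 at the transition state. For the departing nitrogen it has a charge of -0.17 e on N8 at the reactant end of the path and a charge of -0.21 e on N8 at the transition state. The acyl carbon carries a charge of 0.43 e on C5 at the reactant end of the path and a charge of 0.45 e on C5 at the transition state.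

One thing remains to be known: how far has each bond travelled? C5-N3 has covered 51% of the way to its product bond order, and C5-N8 has covered 51% of the way to its product bond order. The blind forecast that the transition state would be central holds: the saddle point is central.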